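In `F[C:7][F:1].CC[C:8]#[C:5]C1OCCO1>>CC[C:8]1=[C:5](C2OCCO2)[C@@:7]1(F)[F:1]` you have two bonds to make, C7-C8 and C7-C5, and C8-C5 is drawn as a triple bond on the left and as a double bond on the right.

As drawn, from left to right, this step is an addition of a singlet carbene to an alkyne (a cyclopropene forms).

Let us go through it atom by atom. What is C7 on the left? It is the carbene carbon, and you see it with just two bonds, both to fluorine. One of those fluorine atoms carries the label F1, and the other has no label. There is no charge drawn anywhere in this molecule.

Now the partner. What sits on the two alkyne carbons? C8 bears an ethyl group, joined through its methylene carbon. C5 bears a ring through a ring carbon that has one hydrogen and two oxygen neighbours. That ring has five members: two oxygens, two methylene carbons and the carbon between the oxygens. You will find no hydrogen on C8 or on C5, and no fluorine on either. So the two ends of the alkyne carry different groups: a plain alkyl chain at one end, a cyclic acetal at the other.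

What does the right-hand side look like? C7 now has four bonds: to C8, to C5 and to its two fluorine atoms. C8 keeps its ethyl group and C5 keeps its ring substituent, and C8-C5 stands as the double bond between them. The new carbocycle has three members, and the acetal ring stays as a separate ring with five members, hanging from it by a single bond.

Which bonds break as drawn? None do. The fluorine atoms stay on C7, and F1-C7 is drawn as a single bond on both sides. The ethyl group and the acetal ring are drawn the same on both sides too. All the drawn change lies among C7, C8 and C5.

So take the path from the complex of the two partners to the product. How far have C7-C8 and C7-C5 come at its saddle point?

At B3LYP-D3(BJ)/def2-SVP in the gas phase: electronic energies, counted from the complex of the two partners; a bond's progress is the share made of its change in Wiberg bond order between the path's two ends.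

8.5 kcal/mol up to the saddle point, -50.9 kcal/mol from end to end of the path.

The saddle point in numbers: C7-C8 1.98 Å (bond order 0.39) and C7-C5 2.48 Å (bond order 0.32).

34%: so far, on the mean, the two forming bonds have come at the saddle point; over 141 steps of the class, computed alike, the median is 26%, and the middle eight tenths run from 19% to 36%: this step lies inside that span.

Cut in two at their median reaction energy, -64.2 kcal/mol, these steps part so: the more downhill half has its saddle points at a median of 25%, the other half at 31%: in this class the bonds have come less far at the saddle points of the more downhill steps; this step is of the less downhill half.

Three classes, computed alike and ordered by their median reaction energies, each with that median and, behind it, the median of how far the bonds have come at its saddle points: this step's own class, 141 steps: -64.2 kcal/mol, 26%; 617 steps of the kind a hetero-Diels-Alder reaction of a diene with a heterodienophile: -15.4 kcal/mol, 43%; 210 steps of the kind a loss of carbon dioxide from a 1,3,4-oxathiazol-2-one to a nitrile sulfide: +8.4 kcal/mol, 62%.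

In this step's class the bonds have come within 10 points of the class's median in eight of ten or more of the steps: so much to allow for on a next step of the class; less far the more downhill that next step is.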